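The bonds to be made and broken carry their atom labels in the reaction as drawn: `O=[C:8]=[CH:3]Cl.FC(F)C[CH:5]=[O:2]>>O=[C:8]1[C@@H:3](Cl)[C@H:5](CC(F)F)[O:2]1`. As drawn, from left to right, this step is a [2+2] cycloaddition of a ketene with a carbonyl compound to a beta-lactone. The left side holds two molecules. The ketene `O=[C:8]=[CH:3]Cl` has C8 as the middle atom of its cumulated chain and C3 as the terminal carbon, which bears a chlorine atom. The carbonyl partner `FC(F)C[CH:5]=[O:2]` is an aldehyde, with C5 as its carbonyl carbon and O2 as its carbonyl oxygen. C5 carries a methylene group, and the next carbon along that chain bears two fluorine atoms. The right side holds one molecule, the beta-lactone `O=[C:8]1[C@@H:3](Cl)[C@H:5](CC(F)F)[O:2]1`. Two bonds form. C3-C5 is a new bond between the terminal carbon of the ketene and the carbonyl carbon of the aldehyde. C8-O2 is a new bond between the middle atom of the ketene and the carbonyl oxygen of the aldehyde. C3-C8 drops to a single bond, and C5-O2 drops to a single bond. Neither pair of atoms is parted. The product holds a four-membered ring, made of three carbon atoms and one oxygen atom. C3 and C5 are stereocentres in the product as drawn, each with its configuration specified. For both reaction energies the reactant side's energy is taken off the product side's: a difference between the separate, relaxed molecules of the two sides; in this class two molecules become one; energies, geometries and harmonic frequencies alike come from B3LYP-D3(BJ)/def2-SVP, gas phase; each species counts as an ideal gas at 1 atm, 298.15 K. The correction of this step is +18.2 kcal/mol: its reaction energy is -38.8 kcal/mol in electronic energy and -20.6 kcal/mol in free energy. +14.5 kcal/mol is the entropy term by itself: two freely moving molecules have become one, which trades translation and rotation for vibration; the remaining +3.7 kcal/mol of the correction comes from zero-point energy and thermal enthalpy. Over all 22,021 computed steps in which two molecules become one, whatever their class, none larger than 28 non-hydrogen atoms, +18.1 kcal/mol is the median correction, and from +16.1 kcal/mol to +19.7 kcal/mol lie four in five; where no class is known, add 18.1 kcal/mol to the electronic reaction energy and keep a margin of 2.0 kcal/mol. That margin comes from the classes counted, most of them cycloadditions, and does not hold for every class: many steps that join two molecules add only about 15 kcal/mol. Counting this class alone, 383 steps give a median correction of +18.2 kcal/mol, four in five between +17.1 kcal/mol and +19.0 kcal/mol; this step lies inside that range. On a further step of the class the estimate of the reaction energy in free energy is its electronic reaction energy plus 18.2 kcal/mol, give or take 1.1 kcal/mol, as far as that range reaches from the median; such a margin covers the correction alone and says nothing of how accurate either reaction energy is. This step by the coarser rule: -20.7 kcal/mol, against -20.6 kcal/mol from the calculation, a gap of 0.1 kcal/mol, inside that rule's margin of 2.0 kcal/mol. The class's rule on this step: -38.8 kcal/mol plus 18.2 kcal/mol gives -20.6 kcal/mol, which is the computed value to the tenth; on this step the class's rule is the closer of the two.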